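Which bonds change in `C[C:4]1=N[CH:1]=[CH:9][C:8]1=O>>C[C:4]1=N[CH:1]1[CH:9]=[C:8]=O`, and what does its barrier come to?

Start with the groups as drawn. C4 carries a methyl group and a double bond to the ring nitrogen, C8 carries the carbonyl oxygen, and C1 and C9 each carry one hydrogen and share a double bond. In this step, as in every member of its class, a carbon-carbon bond forms, a carbon-carbon bond breaks, a carbon-carbon single bond becomes a double bond and a carbon-carbon double bond becomes a single bond; the members are steps that start from one molecule, all from two public data sets and recomputed here. In the steps of one class the same bonds change and the same ones share an atom; the members have at most 10 non-hydrogen atoms.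

Now the molecule itself. The reactant is a five-membered ring of one nitrogen and four carbons, a cyclic ketone that also holds an imine. The nitrogen is bonded to C4 and to C1, C9 is bonded to C8, and a single bond joins C8 to C4, which places the carbonyl carbon right beside the imine carbon. In the step, C8-C4 breaks and the five-membered ring opens there. C4-C1 forms, joining the imine carbon to the carbon on the other side of the nitrogen. C1-C9 drops to a single bond, and C8-C9 rises to a double bond. At the saddle point the reacting atoms form a ring of four atoms: C4, C1, C9 and C8. New in the product is a three-membered ring of C4, the nitrogen and C1, an azirine. C1 now bears C9 as a side chain, and that chain is a ketene, with C8 standing between C9 and the oxygen.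

One level throughout, B3LYP-D3(BJ)/def2-SVP, geometries and harmonic frequencies included; 298.15 K, an ideal gas at 1 atm; in this class one molecule passes through the saddle point; each barrier is taken from the minimum at the reactant end of the path. From electronic to Gibbs free energy a barrier adds three changes: zero-point energy, thermal enthalpy, and entropy times minus the temperature. -2.8 kcal/mol: that is the correction of this step, whose barrier is 70.6 kcal/mol in electronic energy and 67.8 kcal/mol in free energy. By itself the entropy term is -0.3 kcal/mol: on one molecule's way to the saddle point, translation and nearly all rotation stay as they were. The class is counted over 812 steps: their median correction is -2.1 kcal/mol, and four in five of them fall between -3.8 kcal/mol and -0.1 kcal/mol; the step told here lies inside that range. The rule to carry over: electronic barrier less 2.1 kcal/mol gives the barrier in free energy, within 2.0 kcal/mol for at least four in five counted steps. Tried on this step: 70.6 kcal/mol with 2.1 kcal/mol taken off comes to 68.5 kcal/mol; the calculation gives 67.8 kcal/mol: 0.7 kcal/mol off, inside the margin.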